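Which bonds have to be made and broken in the step `C[C:5]([C:6](=[O:2])[OH:4])=[C:1](N)N>>C[C:5](=[C:6]=[O:2])[C:1](N)(N)[OH:4]`, and what does each reacting atom bear at either end of it? A carbon-oxygen bond forms, a carbon-oxygen bond breaks, a carbon-carbon single bond becomes a double bond and a carbon-carbon double bond becomes a single bond: this pattern the step shares with the other members of its class, steps that start from one molecule, all from two public data sets, all recomputed at one level. In the steps of one class the same bonds change and the same ones share an atom; the members have at most 10 non-hydrogen atoms. C1-O4 has to be made and C6-O4 has to be broken, and O4 is the one atom shared by these two bonds. The reactant is an open-chain carboxylic acid with no ring. C6 is its carboxyl carbon, with a double bond to O2 and a single bond to the hydroxyl oxygen O4. C6 is attached to C5, which bears a methyl group and has a double bond to C1. C1 bears two amino groups and has no bond to oxygen in the reactant. In the same step, C1-C5 drops to a single bond and C6-C5 rises to a double bond. At the transition state, the four labelled atoms C1, C5, C6 and O4 form a ring, and O2 lies outside it. The product is a ketene: C6 now has two double bonds, one to C5 and one to O2, and C1 bears the two amino groups, the hydroxyl oxygen O4 and C5. Both barriers count from the minimum at the reactant end of the path, at B3LYP-D3(BJ)/def2-SVP, with geometries and harmonic frequencies of that level, as an ideal gas at 298.15 K and 1 atm; in this class one molecule passes through the saddle point. The Gibbs free energy of activation is the electronic barrier plus the changes in zero-point energy and thermal enthalpy, plus the entropy term, which is minus the temperature times the change in entropy. The electronic barrier of this step, 53.2 kcal/mol, becomes 50.9 kcal/mol in free energy: the correction amounts to -2.3 kcal/mol. The entropy term alone comes to -0.1 kcal/mol: a single molecule keeps its translation and nearly all its rotation on the way to the saddle point. 284 steps counted for the class: a median correction of -2.2 kcal/mol, four in five between -3.3 kcal/mol and -0.7 kcal/mol; this step's correction lies inside that range. On a further step of the class take 2.2 kcal/mol off the electronic barrier and keep a margin of 1.5 kcal/mol: that held in at least four of five counted steps. Here: 53.2 kcal/mol less 2.2 kcal/mol leaves 51.0 kcal/mol, against 50.9 kcal/mol computed: 0.1 kcal/mol apart, inside the margin.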